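`C[C@H:4](C[NH:6][CH:3]=[O:2])[OH:1]`

The bonds that have to be made are C3-H4 and O2-H1, and the bonds that have to be broken are C4-H4 and O1-H1, in this reaction: `C[C@H:4](C[NH:6][CH:3]=[O:2])[OH:1]>>C[C:4](C[NH:6][CH2:3][OH:2])=[O:1]`.

A carbon-hydrogen bond forms, a hydrogen-oxygen bond forms, a carbon-hydrogen bond breaks, a hydrogen-oxygen bond breaks, a carbon-oxygen single bond becomes a double bond and a carbon-oxygen double bond becomes a single bond: this step and the other members of its class, steps that start from one molecule, taken from two public data sets and computed anew, share this pattern of bonds.

For the class it counts which bonds change and which of them share an atom, nothing else in the molecule; no member has more than 10 non-hydrogen atoms.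

What does the reactant hold at its reacting atoms? It is one open-chain molecule with an alcohol group and a formamide group. C4 is a stereocentre and bears a methyl group, H4, the hydroxyl oxygen O1 and a methylene group. That methylene group links C4 to N6, and N6 carries the formyl carbon C3. C3 bears its own hydrogen and the double-bonded oxygen O2.

Where do the named hydrogens end up? Both pass from the alcohol end to the formyl end: H4 from carbon to carbon, H1 from oxygen to oxygen. C4-O1 rises to a double bond, and C3-O2 drops to a single bond.

What is new in the product? C4 is now a ketone carbon and no stereocentre. C3 is now a methylene carbon that bears the new hydroxyl group on N6.

What shape do the reacting atoms take at the saddle point? Six of the seven named atoms form a ring there, and the other labelled atom lies outside it.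

B3LYP-D3(BJ)/def2-SVP, gas phase, for energies, geometries and harmonic frequencies alike; in this class one molecule passes through the saddle point, and both barriers count from the minimum at the reactant end of the path.

Vibrations keep half a quantum each even at absolute zero: the zero-point energy; its change on the way to the saddle point goes into the barrier.

A correction of -4.8 kcal/mol leads from this step's barrier of 58.6 kcal/mol in electronic energy to 53.8 kcal/mol with zero-point energy.

76 of this class's steps give a median correction of -4.2 kcal/mol; their middle four fifths span -5.1 kcal/mol to -3.3 kcal/mol; the step told here lies inside that range.

Taking 4.2 kcal/mol off the electronic barrier of each of these steps gave the one with zero-point energy to within 0.9 kcal/mol in at least four cases in five: the margin to keep.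

The rule's answer for this step is 54.4 kcal/mol, the calculated barrier 53.8 kcal/mol; they part by 0.6 kcal/mol: inside the margin.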